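Notes to self on the methane loss from `[CH3:4][C@@H:8]([OH:9])CNC=O`. Bookkeeping comes before anything else: C4-C8 breaks, C8-H8 breaks, and C4-H8 forms. The labelled reaction is `O=CNC[C@H:8]([OH:9])[CH3:4]>>O=CNC[C-:8]=[OH+:9].[CH4:4]`. C8 is the carbinol carbon; it carries the hydroxy oxygen O9, the hydrogen H8, the methyl carbon C4 and the methylene that leads on to the formamide nitrogen. The methyl group leaves C8 and takes H8 with it, so one product is methane, `[CH4:4]`. The other product is `O=CNC[C-:8]=[OH+:9]`, drawn with a negative formal charge on C8 and a positive one on O9. The three reacting atoms C4, H8 and C8 make up a ring of three atoms at the saddle point. The formamide end is drawn the same on both sides of the arrow.

What would somebody say who sees only these drawings? The forecaster read the fragment left behind as a divalent carbon bearing a hydroxy group, and read the step backwards as the insertion of that carbon into methane. For the energy, the forecaster reasoned in two instalments: splitting the alcohol into an alkane and a carbonyl compound should already cost something, and the divalent-carbon form should lie a good way above its aldehyde tautomer on top of that. Lone-pair donation from the hydroxy group was expected to steady the divalent carbon somewhat, and so to leave the reverse insertion with a small but real barrier. The forward barrier was therefore expected to sit a little above the reaction energy. From a step this costly the forecaster expected a late transition state, one that looks like the two fragments. That picture led to the two length guesses: the bond from methyl carbon to carbinol carbon should be largely broken and well beyond a normal single bond, and the new bond from methyl carbon to hydrogen should be mostly formed but still elongated, with the hydrogen bridging the two carbons.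

Now the calculation, done at B3LYP-D3(BJ)/def2-SVP in the gas phase. Geometry to start with. The starting minimum has C4-C8 at 1.53 Å at the reactant end of the path and C8-H8 at 1.11 Å. The saddle point at this level shows C4-H8 at 1.47 Å and C8-H8 at 1.21 Å and C4-C8 at 2.31 Å at the transition state. For reference, the finished methane has C4-H8 at 1.10 Å at the product end of the path. On the two bonds to the hydrogen, the Wiberg bond order (IAO basis) of C8-H8 at the transition state, 0.65, is larger than that of C4-H8, 0.29. The third bond of the ring appears as C4-C8 with a Wiberg bond order (IAO basis) of 0.56 at the transition state, and the neighbouring bond to oxygen as C8-O9 with a Wiberg bond order (IAO basis) of 1.19. Averaged, this level gives a mean progress of 35% over the three forming and breaking bonds (by Wiberg bond order). As for the shape of the profile, the path runs in one stage.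

Charges, for my own picture of the methyl group as it goes: the reactant has C4 carrying an IAO charge of -0.40 e at the reactant end of the path, and the saddle point has C4 carrying an IAO charge of -0.54 e at the transition state. The hydrogen in transit shows up as H8 carrying an IAO charge of 0.18 e.

Energies next. This level of theory gives a barrier of 83.9 kcal/mol in electronic energy above the minimum at the reactant end of the path, and for the whole step a reaction energy of 61.1 kcal/mol in electronic energy. At this level the barrier sits further above the reaction energy than the forecaster expected.

Verdicts, guess by guess. On the energy: the forecast of 85.0 kcal/mol for the barrier in electronic energy came out 1.1 kcal/mol too high, which counts as a hit. On the new bond to hydrogen: the blind forecast of 1.40 Å for C4-H8 at the transition state came out 0.07 Å too short, which counts as a hit. On the carbon-carbon distance: the forecast of 2.20 Å for C4-C8 came out 0.11 Å too short, which counts as a hit. On where the saddle point lies along the path: the blind forecast that the transition state would be late does not hold: this is an early transition state.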